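`C[C:7](=[CH2:1])[C:8](N)=[CH2:2]`

With a methyl group on C7 and an amino group on C8 in `C[C:7](=[CH2:1])[C:8](N)=[CH2:2]>>C[C:7]1=[C:8](N)[CH2:2][CH2:1]1`, what is the barrier of this step in each of two kinds of calculation, where does the step stand among its like, and what is to be allowed for on a next step of that class?

In this step a carbon-carbon bond forms, a carbon-carbon single bond becomes a double bond and two carbon-carbon double bonds become single bonds; the steps of its class, steps that start from one molecule, taken from a public data set and computed anew, all share this pattern of bonds between the same elements. Membership goes by the changing bonds and by which of them share an atom, not by what else the molecule bears; the largest member has 10 non-hydrogen atoms.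

The reactant is a diene: C7-C1 and C8-C2 are its two double bonds, and the single bond C8-C7 joins them. C1 and C2 are the methylene ends of the chain, each with two hydrogens and no other group. The methyl group on C7 stands next to C1, and the amino group on C8 stands next to C2. The two methylene ends join as the new bond C2-C1 forms. C7-C1 drops to a single bond, C8-C2 drops to a single bond, and C8-C7 rises to a double bond. The product `C[C:7]1=[C:8](N)[CH2:2][CH2:1]1` is a cyclobutene: its new ring of four carbons has the methyl group on C7 and the amino group on C8 at the two ends of the ring double bond, and C1 and C2 are its two methylene carbons.

Geometries from B3LYP-D3(BJ)/def2-SVP; on them electronic energies in the gas phase, barriers from the minimum at the reactant end of the path. 39.4 kcal/mol at B3LYP-D3(BJ)/def2-SVP, 41.0 kcal/mol at ωB97M-V/def2-TZVP: this step's barrier moves by +1.6 kcal/mol between the two. Among the 388 steps of its class computed alike the median move is +1.2 kcal/mol; between -0.1 kcal/mol and +2.5 kcal/mol lie eight of ten: this step lies inside that span. The class moves by +1.2 kcal/mol in the median, by less than its allowance; on a single step the median may help or not; for a next step of this class computed alike, add the class's median to its barrier at B3LYP-D3(BJ)/def2-SVP and allow 1.3 kcal/mol either way for the barrier at ωB97M-V/def2-TZVP: in the class itself that held for eight of ten or more of the steps. Left as it stands, this step's 39.4 kcal/mol at B3LYP-D3(BJ)/def2-SVP lies 1.6 kcal/mol from its barrier at ωB97M-V/def2-TZVP; once the median is added the distance is 0.4 kcal/mol (the sum: 40.6 kcal/mol): within the allowance. This step is itself among the 388 steps counted.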